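`CO[C:1]([CH:2]=[CH2:7])=[CH2:8].C/[N:6]=[CH:5]/C1CC1`

Question: what does exchanging the methoxy group on C1 for chlorine do to the barrier of this ring closure and to its transition state?

The methoxy member is drawn as `CO[C:1]([CH:2]=[CH2:7])=[CH2:8].C/[N:6]=[CH:5]/C1CC1>>CO[C:1]1=[CH:2][CH2:7][N:6](C)[C@H:5](C2CC2)[CH2:8]1`, and the chloro member as `Cl[C:1]([CH:2]=[CH2:7])=[CH2:8].C/[N:6]=[CH:5]/C1CC1>>C[N:6]1[CH2:7][CH:2]=[C:1](Cl)[CH2:8][C@H:5]1C1CC1`. The imine `C/[N:6]=[CH:5]/C1CC1` is common to both. Two bonds form in each member, C8-C5 and C7-N6, and a six-membered ring closes. The cyclopropyl group sits on C5 and a methyl group on N6, in both members alike. The varied group stands on C1. That carbon forms neither new bond, but it is directly joined to C8, and C2 links it to C7. The change therefore sits next to an atom that acquires a bond.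

The forecaster reasoned that the imine carbon C5 would be the electrophilic end of its molecule. It reasoned that the oxygen lone pair of the methoxy group would push electron density into the diene and toward C8. The forecaster judged that chlorine on C1 would act by inductive withdrawal and would leave C8 unenriched. The forecaster expected the methoxy member to have the lower barrier, and it also guessed a definite size for the gap.

Here the level is ωB97M-V/def2-TZVP//B3LYP-D3(BJ)/def2-SVP in the gas phase, energies are told in electronic energy and a barrier is measured from the separated molecules, save where something else is named. The members are compared by their endo transition states, and the exo ones are left out. The blind forecast that the methoxy member would have the lower barrier does not hold: the barrier in electronic energy above the separated molecules at ωB97M-V/def2-TZVP//B3LYP-D3(BJ)/def2-SVP in the gas phase for the methoxy member, 27.7 kcal/mol, is higher than that for the chloro member, 25.6 kcal/mol. On the size of the gap, the blind forecast of 4.0 kcal/mol for the gap by which the methoxy member would lie below the other, both barriers taken in electronic energy above the separated molecules at ωB97M-V/def2-TZVP//B3LYP-D3(BJ)/def2-SVP in the gas phase, came out 6.1 kcal/mol too large. From one member to the other, the barrier in electronic energy above the separated molecules at ωB97M-V/def2-TZVP//B3LYP-D3(BJ)/def2-SVP in the gas phase of the chloro member lies 2.1 kcal/mol below that of the methoxy member.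

The transition states come next. By bond order is meant the Wiberg bond order in the IAO basis, by charge the IAO charge, at B3LYP-D3(BJ)/def2-SVP. The varied group stands on C1, beside C8. The next bond to ask about is C8-C5. The calculation finds that C8-C5 at the transition state of the methoxy member, 2.20 Å, is shorter than that bond at the transition state of the chloro member, 2.32 Å. The other new bond closes at the opposite end of the diene, where C7-N6 at the transition state of the methoxy member, 2.02 Å, is longer than that bond at the transition state of the chloro member, 1.94 Å. Within the methoxy member, C7-N6 and C8-C5 are about equally far along at the transition state of the methoxy member. The transition state is central in both members.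

Now the charges on two of the reacting atoms. On C8, the charge on C8 at the transition state of the methoxy member, -0.38 e, is more negative than that at the transition state of the chloro member, -0.35 e. On the imine nitrogen, the charge on N6 at the transition state of the methoxy member, -0.27 e, is more negative than that at the transition state of the chloro member, -0.23 e. For the remaining two ring atoms of interest, the two members are about the same in the charge on C7 and the charge on C5, all at the transition state.

As for where the step ends, the reaction energy in electronic energy between the separate, relaxed molecules of the two sides at ωB97M-V/def2-TZVP//B3LYP-D3(BJ)/def2-SVP in the gas phase for the chloro member, -34.3 kcal/mol, is lower than that for the methoxy member, -33.0 kcal/mol. For the method that supplied the geometries, the barrier in electronic energy above the separated molecules at B3LYP-D3(BJ)/def2-SVP in the gas phase for the methoxy member, 21.6 kcal/mol, is higher than that for the chloro member, 19.5 kcal/mol.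

Does the C7-N6 distance at the transition state go along with the barrier here?

In this pair the lower barrier in electronic energy above the separated molecules at ωB97M-V/def2-TZVP//B3LYP-D3(BJ)/def2-SVP in the gas phase goes with the shorter C7-N6 distance at the transition state.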